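I start with what is drawn: `FC(F)(F)[C@H:9]([CH:3]=[CH2:7])[C@H:4](c1ccccc1)[CH:5]=[CH2:2]>>FC(F)(F)/[CH:9]=[CH:3]\[CH2:7][CH2:2]/[CH:5]=[CH:4]\c1ccccc1`. C9 carries the trifluoromethyl group. C4, its neighbour, carries the phenyl ring. C3 and C7 are the alkene on C9. C5 and C2 are the alkene on C4. So C9-C4 breaks and C7-C2 forms. C3-C9 rises to a double bond, and so does C4-C5. C7-C3 drops to a single bond, and so does C5-C2. As drawn, from left to right, this step is a Cope rearrangement. The transition state is a chair, a ring of six atoms.

How high should the barrier be? The forecaster reasoned from an unsubstituted parent barrier. It expected the phenyl group to stabilise the transition state through conjugation at C4. It reasoned that parting the two neighbouring groups should lower the barrier further. It expected a penalty to come back from the two cis double bonds. And the reaction energy? The forecaster expected a gain from trading two terminal alkenes for two internal ones, one of them conjugated with the phenyl ring. It expected the cis geometry and the trifluoromethyl group on an alkene carbon to take part of that gain back. It judged the step moderately downhill.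

Now I need a convention. Here the level is ωB97M-V/def2-TZVP//B3LYP-D3(BJ)/def2-SVP in the gas phase, energies are told in electronic energy and a barrier is measured from the minimum at the reactant end of the path, save where something else is named. The calculation gives a barrier of 36.4 kcal/mol in electronic energy above the minimum at the reactant end of the path at ωB97M-V/def2-TZVP//B3LYP-D3(BJ)/def2-SVP in the gas phase. The blind forecast of 30.0 kcal/mol for the barrier in electronic energy above the minimum at the reactant end of the path at ωB97M-V/def2-TZVP//B3LYP-D3(BJ)/def2-SVP in the gas phase came out 6.4 kcal/mol too low.

That is one number for one saddle point. I go through the kinds of energy in turn. With zero-point energy I write a barrier of 35.8 kcal/mol in electronic energy with zero-point energy above the minimum at the reactant end of the path at ωB97M-V/def2-TZVP//B3LYP-D3(BJ)/def2-SVP in the gas phase. Enthalpy comes next, with a barrier of 35.1 kcal/mol in enthalpy above the minimum at the reactant end of the path at ωB97M-V/def2-TZVP//B3LYP-D3(BJ)/def2-SVP in the gas phase.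

The free energy of activation is the free-energy difference between the saddle point and the reactant minimum, the quantity that enters a rate constant. Here I note a barrier of 37.2 kcal/mol in free energy (harmonic, 1 atm) above the minimum at the reactant end of the path at ωB97M-V/def2-TZVP//B3LYP-D3(BJ)/def2-SVP in the gas phase. Changing the standard state, I write a barrier of 37.2 kcal/mol in free energy (harmonic, 1 M) above the minimum at the reactant end of the path at ωB97M-V/def2-TZVP//B3LYP-D3(BJ)/def2-SVP in the gas phase. Grimme's treatment of the low modes gives a barrier of 36.8 kcal/mol in free energy (low modes after Grimme, 1 atm) above the minimum at the reactant end of the path at ωB97M-V/def2-TZVP//B3LYP-D3(BJ)/def2-SVP in the gas phase. With the other standard state I note a barrier of 36.8 kcal/mol in free energy (low modes after Grimme, 1 M) above the minimum at the reactant end of the path at ωB97M-V/def2-TZVP//B3LYP-D3(BJ)/def2-SVP in the gas phase.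

Now the level of theory. Level after level on the same structures (the saddle point and the minima on both sides, from B3LYP-D3(BJ)/def2-SVP), the barrier in electronic energy above the minimum at the reactant end of the path in the gas phase reads 28.5 kcal/mol at B3LYP-D3(BJ)/def2-SVP, 27.9 kcal/mol at B3LYP-D3(BJ)/def2-TZVP, 34.1 kcal/mol at M06-2X/6-311+G(d,p), 36.0 kcal/mol at ωB97X-D/6-311+G(d,p) and 36.4 kcal/mol at ωB97M-V/def2-TZVP. I set each one against the level of the geometry. Going from B3LYP-D3(BJ)/def2-SVP to B3LYP-D3(BJ)/def2-TZVP//B3LYP-D3(BJ)/def2-SVP, in electronic energy in the gas phase, moves the barrier, counted from the minimum at the reactant end of the path, by 0.6 kcal/mol: the two values count as about the same. Then, going from B3LYP-D3(BJ)/def2-SVP to M06-2X/6-311+G(d,p)//B3LYP-D3(BJ)/def2-SVP, in electronic energy in the gas phase, raises the barrier, counted from the minimum at the reactant end of the path, by 5.6 kcal/mol. Also, going from B3LYP-D3(BJ)/def2-SVP to ωB97X-D/6-311+G(d,p)//B3LYP-D3(BJ)/def2-SVP, in electronic energy in the gas phase, raises the barrier, counted from the minimum at the reactant end of the path, by 7.5 kcal/mol.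

Where does the step lead? The path ends with a reaction energy that comes to -5.8 kcal/mol in electronic energy between the minima at the two ends of the path at B3LYP-D3(BJ)/def2-SVP in the gas phase. The step closes with a reaction energy that comes to -4.0 kcal/mol in electronic energy between the minima at the two ends of the path at ωB97M-V/def2-TZVP//B3LYP-D3(BJ)/def2-SVP in the gas phase. The blind forecast of -10.0 kcal/mol for the reaction energy in electronic energy between the minima at the two ends of the path at ωB97M-V/def2-TZVP//B3LYP-D3(BJ)/def2-SVP in the gas phase came out 6.0 kcal/mol too low.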